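Bonds to make and break, read off the drawing: `COC(=O)[N-:4][N+:5](C)=[CH2:2].CO[C:3]#[CH:8]>>COC(=O)[N:4]1[N:5](C)[CH2:2][CH:8]=[C:3]1OC`. The step drawn here, read from left to right, is a 1,3-dipolar cycloaddition of an azomethine imine to an alkyne. Two bonds form, C2-C8 and N4-C3, and none is drawn breaking. The azomethine imine is `[CH2:2]=[N+:5](C)[N-:4]C(=O)OC`, and its reacting stretch runs N4, N5, C2. N4 carries the formal negative charge and a methoxycarbonyl group. N5 carries the formal positive charge and a methyl group, and it is double-bonded to C2, a methylene end. The alkyne is `[CH:8]#[C:3]OC`, with a methoxy group on C3 and one hydrogen on C8. C2-C8 joins the methylene end to the alkyne carbon with the hydrogen. N4-C3 joins the negatively charged nitrogen to the alkyne carbon with the methoxy group. C2-N5 drops to a single bond, and C8-C3 goes from triple to double. The product, `COC(=O)[N:4]1[C:3](OC)=[CH:8][CH2:2][N:5]1C`, is a neutral five-membered ring of N4, N5, C2, C8 and C3, with no formal charge on either nitrogen. The structures are the gas-phase ones throughout, and a solvent model is laid on them in single-point calculations; the level is B3LYP-D3(BJ)/def2-SVP throughout, and the kind of energy is electronic; every barrier is taken from the separated molecules. From a conductor-like polarizable continuum model of acetonitrile to the SMD (solvation model based on density) continuum model of acetonitrile this step's barrier goes from 4.0 kcal/mol to 2.9 kcal/mol, and the shift is -1.1 kcal/mol. Across the 207 steps counted in this class, this change of model moves the barrier by -0.7 kcal/mol in the median; -1.3 kcal/mol to -0.3 kcal/mol covers eight of ten steps; this step, itself counted, lies within that span. Should a further step of the class come up, take 0.7 kcal/mol off the value in the conductor-like model of acetonitrile, and the result estimates that step's barrier in the SMD model of acetonitrile; that estimate has a margin of 0.6 kcal/mol, the span's greatest distance from the median; what the margin covers is the shift's spread among the counted steps, not a model's error; with 0.6 kcal/mol of margin on 0.7 kcal/mol, eight cases of ten share the sign of the shift, while its size runs from -1.3 kcal/mol to -0.3 kcal/mol. Carried out on this step, the rule gives 4.0 kcal/mol less 0.7 kcal/mol, that is 3.3 kcal/mol; the calculation in the SMD model of acetonitrile gives 2.9 kcal/mol, and that leaves 0.4 kcal/mol, inside the margin; without the 0.7 kcal/mol of the rule the gap is 1.1 kcal/mol.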